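Study notes, one step to keep: `C[Si](C)(C)[N:4]=[N+:8]=[N-:6].CCOC[C:3]#[CH:2]>>CCOC[c:3]1[n:6][n:8][n:4]([Si](C)(C)C)[cH:2]1`. The forecaster thought of the reaction class before anything else. As drawn, from left to right, this step is a 1,3-dipolar cycloaddition of an azide to an alkyne. Partner A is `C[Si](C)(C)[N:4]=[N+:8]=[N-:6]`, which bears N4, N6 and N8, and partner B is `[CH:2]#[C:3]COCC`, which bears C2 and C3.

Reading the drawing: N4 carries the trimethylsilyl group and is joined to N8, which is joined to N6 at the open end of the chain. On the other side, C2 is the terminal alkyne carbon with its hydrogen, and C3 carries the ethoxymethyl group. Two bonds form, N4-C2 and N6-C3. The product is a five-membered ring of three nitrogens and two carbons, with the silyl group still on N4 and the ethoxymethyl group still on C3. The ether chain and the three methyl groups on silicon stay as they are.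

Now the forecast, from the structures alone. The forecaster judged neither partner to be strongly activated. It reasoned that the alkoxymethyl group on C3 would be only a weak inductive acceptor and would polarise the alkyne very little. It assumed that the silyl group would make N4 somewhat richer in electrons than in an alkyl azide. It thought the dipole would stay essentially symmetric in reactivity. The forecaster reasoned that bringing two molecules together would add a free-energy cost on top of the electronic barrier. The forecaster inferred a barrier for the step from these points.

Both new bonds were expected to form in one concerted event, with mild asynchrony. The forecaster reasoned that N4-C2 would be somewhat further on, since it would pair the more nucleophilic nitrogen end with the terminal carbon. N6-C3 should trail slightly, with the alkoxymethyl group close by at C3. The forecaster judged N4-C2 to be the shorter of the two at the transition state. It reasoned that a strongly exergonic closure of the ring would put the transition state early, with the forming bonds still long and the reactants only modestly distorted.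

Now the saddle point itself, one new bond at a time. The optimised structure has N4-C2 at 2.14 Å at the transition state. The forecast of 2.20 Å for N4-C2 came out 0.06 Å too long, which counts as a hit. On the side of the ethoxymethyl group, the same structure has N6-C3 at 2.17 Å. The forecast of 2.30 Å for N6-C3 came out 0.13 Å too long, which counts as a hit. For scale, the closed ring has N4-C2 at 1.36 Å at the product end of the path and N6-C3 at 1.37 Å.

How much bond is there at those distances? Bond orders are Wiberg bond orders in the IAO basis and charges are IAO charges, at B3LYP-D3(BJ)/def2-SVP. The two new contacts carry N4-C2 with a bond order of 0.31 at the transition state and N6-C3 with a bond order of 0.30. The old framework of the two partners shows N4-N8 with a bond order of 1.49, N8-N6 with a bond order of 2.10 and C2-C3 with a bond order of 2.51. Across the gap between the two molecules, partner A has a net charge of 0.02 e on partner A at the transition state and partner B has a net charge of -0.02 e on partner B at the transition state. Watching the path from one end to the other, along the path N4-C2 and N6-C3 change together, and along the path the bonds change in one stage.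

How far along does the saddle point stand? N4-C2 stands at 24% of its change in bond order at the transition state, and N6-C3 stands at 23% of its change in bond order. N4-C2 and N6-C3 are about equally far along at the transition state. On average the two forming bonds stand at 24% of their change in bond order at the transition state. The blind forecast that the transition state would be early holds: this is an early transition state.

Now the energy side of the step. Unless something else is named, an energy here is a free energy (harmonic, 1 atm) at ωB97M-V/def2-TZVP on geometries from B3LYP-D3(BJ)/def2-SVP in the gas phase and a barrier is counted from the separated molecules. Over the whole step the calculation has a reaction energy of -49.3 kcal/mol at ωB97M-V/def2-TZVP//B3LYP-D3(BJ)/def2-SVP in the gas phase, in free energy (harmonic, 1 atm), between the separate, relaxed molecules of the two sides. What does reaching the saddle point cost each molecule? The electronic distortion energy of partner B at B3LYP-D3(BJ)/def2-SVP in the gas phase, 8.9 kcal/mol, is smaller than that of partner A, 20.4 kcal/mol. Once the two distorted partners meet, there is an electronic interaction energy of -13.2 kcal/mol between the two distorted partners at the transition state at B3LYP-D3(BJ)/def2-SVP in the gas phase. The electronic climb itself appears as a 16.0 kcal/mol barrier at B3LYP-D3(BJ)/def2-SVP in the gas phase, in electronic energy, above the separated molecules. For a solvent check, the barrier, counted from the separated molecules, rises by 1.7 kcal/mol on the way from the gas phase into a conductor-like polarizable continuum model of acetonitrile, at B3LYP-D3(BJ)/def2-SVP, in electronic energy. The barrier, counted from the separated molecules, moves by 1.0 kcal/mol on the way from the gas phase into a conductor-like polarizable continuum model of toluene, at B3LYP-D3(BJ)/def2-SVP, in electronic energy: the two values count as about the same.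

Finally, how high is the barrier? Level after level on the same structures (the saddle point and the minima on both sides, from B3LYP-D3(BJ)/def2-SVP), the barrier in free energy (harmonic, 1 atm) above the separated molecules in the gas phase reads 28.5 kcal/mol at B3LYP-D3(BJ)/def2-SVP, 27.1 kcal/mol at B3LYP-D3(BJ)/6-31G(d), 31.7 kcal/mol at M06-2X/6-31G(d), 36.5 kcal/mol at M06-2X/def2-TZVP and 34.1 kcal/mol at ωB97M-V/def2-TZVP. The blind forecast of 30.0 kcal/mol for the barrier in free energy (harmonic, 1 atm) above the separated molecules at ωB97M-V/def2-TZVP//B3LYP-D3(BJ)/def2-SVP in the gas phase came out 4.1 kcal/mol too low.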